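Picture what went through the forecaster's mind on first seeing these two structures. The forecaster thought that everything about this step should be unfavourable. Hold on to that thought while we look at the molecules ourselves.

The reactant is `Cc1[nH]nc(N)c1O`, and with labels it reads `C[c:8]1[nH][n:6][c:5](N)[c:7]1O`. You see a five-membered ring with two neighbouring nitrogen atoms. C8 carries the methyl group, C7 the hydroxyl group, C5 the amino group. The product is `C[C:8]12N[N:6]1[C:5](N)=[C:7]2O`. What has happened? C8-N6 forms across the ring, and nothing is broken as drawn. C8, N6 and the nitrogen that carries a hydrogen now make a ring of three atoms. C8, N6, C5 and C7 make a ring of four atoms. The two rings share the new bond.

How did the forecaster get from there to its guesses? The forecaster reasoned that the special stabilisation of the delocalised five-membered ring would be destroyed entirely in the product. It reasoned that two small fused rings would be costly to build, and that C8 would have to turn from a trigonal carbon into a quaternary one. The forecaster judged that the amino and hydroxyl groups on the remaining double bond should give back only a small amount. The forecaster concluded that the product should lie at a very high energy. From this it inferred that the barrier would have to exceed that energy difference. The forecaster also expected a transition state that looks like the bicyclic product, with C8 and N6 already drawn together across the ring.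

Now to the calculation, geometry before energy. On the shape of the path, the path has a single stage. At the saddle point the reacting atoms C8 and N6 form a ring of three atoms with the bridging nitrogen, and the calculation gives a single imaginary frequency of 856i cm-1. How close are the two atoms there? The calculation gives C8-N6 measuring 1.88 Å at the transition state, and for the finished bond it gives C8-N6 measuring 1.46 Å at the product end of the path.

How much of a bond is that? A word on the measures: bond orders are Wiberg bond orders in the IAO basis and charges are IAO charges, at B3LYP-D3(BJ)/def2-SVP. The calculation gives C8-N6 with a bond order of 0.47 at the transition state, and C8-N6 has made 40% of its change in bond order. Around the ring it finds C7-C8 with a bond order of 1.02, C7-C5 with a bond order of 1.45 and C5-N6 with a bond order of 1.10. What about the charges on the two atoms that join? At the start the calculation puts C8 with a charge of 0.02 e at the reactant end of the path and N6 with a charge of -0.28 e. At the saddle point it puts C8 with a charge of 0.29 e at the transition state and N6 with a charge of -0.42 e.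

Now you need energies, and a convention for them: what follows is electronic energy at ωB97M-V/def2-TZVP on geometries from B3LYP-D3(BJ)/def2-SVP in the gas phase wherever nothing else is named, with each barrier counted from the minimum at the reactant end of the path. For the step as a whole the calculation gives a reaction energy of 73.3 kcal/mol in electronic energy between the minima at the two ends of the path at ωB97M-V/def2-TZVP//B3LYP-D3(BJ)/def2-SVP in the gas phase. How high is the climb? The calculation gives a 98.1 kcal/mol barrier in electronic energy above the minimum at the reactant end of the path at ωB97M-V/def2-TZVP//B3LYP-D3(BJ)/def2-SVP in the gas phase.

Let us go through the verdicts one at a time. On the distance: the blind forecast of 1.80 Å for C8-N6 at the transition state came out 0.08 Å too short, which counts as a hit. On the place of the saddle point along the path: the blind forecast that the transition state would be late does not hold: the saddle point is early. On the height: the blind forecast of 70.0 kcal/mol for the barrier in electronic energy above the minimum at the reactant end of the path at ωB97M-V/def2-TZVP//B3LYP-D3(BJ)/def2-SVP in the gas phase came out 28.1 kcal/mol too low.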